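`[O:7]=[CH2:5].CC(N)(N)[NH:2][CH3:4]`

The ring where the bonds change at the saddle point has six atoms: N2, C4, H4, C5, O7 and H2. In the drawing, formaldehyde, `[CH2:5]=[O:7]`, meets the amine `[CH3:4][NH:2]C(C)(N)N`. Its nitrogen N2 carries one hydrogen, H2, and a methyl group whose carbon is C4. N2 is also bound to a carbon bearing a methyl group and two amino groups, and that part stays as drawn.

Formaldehyde takes two hydrogens from the amine: H4 passes from carbon to carbon, H2 from nitrogen to oxygen. C5-H4 forms and C4-H4 breaks. O7-H2 forms and N2-H2 breaks. C4-N2 rises to a double bond, and C5-O7 drops to a single bond. What comes out is methanol, `CO`, along with `C=NC(C)(N)N`.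

The saddle point and the minima on both sides were optimised at B3LYP-D3(BJ)/def2-SVP. The two other levels, M06-2X/def2-TZVP and ωB97M-V/def2-TZVP, are single points on those geometries. Before planning around this step, I want two answers. How high is the barrier at each of the three levels? And what does the reaction energy come to at each?

Energies are given in electronic energy at B3LYP-D3(BJ)/def2-SVP in the gas phase, unless something else is named, and a barrier is counted from the separated molecules. Starting from the level of the geometries, the calculation gives a barrier in electronic energy above the separated molecules at B3LYP-D3(BJ)/def2-SVP in the gas phase that comes to 24.1 kcal/mol. The first single point delivers a barrier in electronic energy above the separated molecules at M06-2X/def2-TZVP//B3LYP-D3(BJ)/def2-SVP in the gas phase that comes to 32.7 kcal/mol. The second single point delivers a barrier in electronic energy above the separated molecules at ωB97M-V/def2-TZVP//B3LYP-D3(BJ)/def2-SVP in the gas phase that comes to 33.9 kcal/mol.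

Now the reaction energies, which set the two sides of the equation against each other. The level of the geometries comes out with a reaction energy of 5.9 kcal/mol in electronic energy between the separate, relaxed molecules of the two sides at B3LYP-D3(BJ)/def2-SVP in the gas phase. The first single point has a reaction energy of 3.2 kcal/mol in electronic energy between the separate, relaxed molecules of the two sides at M06-2X/def2-TZVP//B3LYP-D3(BJ)/def2-SVP in the gas phase. The second has a reaction energy of 4.3 kcal/mol in electronic energy between the separate, relaxed molecules of the two sides at ωB97M-V/def2-TZVP//B3LYP-D3(BJ)/def2-SVP in the gas phase.

Last, how far does each single point stand from the level of the geometries? Set against B3LYP-D3(BJ)/def2-SVP, M06-2X/def2-TZVP//B3LYP-D3(BJ)/def2-SVP raises the barrier, counted from the separated molecules, by 8.6 kcal/mol, both in electronic energy in the gas phase. Taking the second one the same way, set against B3LYP-D3(BJ)/def2-SVP, ωB97M-V/def2-TZVP//B3LYP-D3(BJ)/def2-SVP raises the barrier, counted from the separated molecules, by 9.9 kcal/mol, both in electronic energy in the gas phase.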